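A: How high is the barrier to turning about the bond between these two rings?

B: Start from the drawing: `c1c(OC)c(OC)[c:7]([c:2]([cH:3]1)-[c:1]1[c:9]2[o:5]c(-c3ccc4c([nH]cc4)c3)nc2cc[cH:6]1)[O:4]C`. The moving bond is C1-C2.

A: What kind of step is this?

B: The step is a turn about the bond between two aromatic rings, through the plane.

A: Which rings are they, and where do the numbers come from?

B: C1 belongs to the benzene ring of a benzoxazole, and the oxazole ring of that unit carries an indole. C2 belongs to a benzene ring with a run of methoxy groups on adjacent carbons.

A: And the numbers?

B: The source of both geometries and energies is the neural network potential OrbMol v2.

A: What sits on either side of the bond?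

B: Of the four atoms beside the axis, C9 belongs to a fused ring, C6 bears a hydrogen, C7 bears a methoxy group and C3 bears a hydrogen. The oxygen O5 is bonded to C9, and the oxygen O4 is bonded to C7.

A: Which atoms meet when the rings pass, and how far do the rings turn?

B: At the top C9 faces C3 and C6 faces C7. At the top the twist of one ring against the other comes to 4°; it is about 45° at the outset and about 50° at the finish. At the top the torsion angle C9-C1-C2-C7 comes to 176°.

A: How tight are those two meetings?

B: Where C9 passes C3, O5···H3 closes to 2.06 Å at the top. Where C6 passes C7, the nearest approach is H6···O4 at 2.07 Å.

A: Does the framework around the bond move?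

B: The angle C9-C1-C2 moves from 122° through 124° at the top to 122°.

A: What stands behind these geometries?

B: The potential was fitted to ωB97M-V/def2-TZVPD.

A: And the bond itself?

B: At the top C1-C2 measures 1.49 Å; it is 1.48 Å at the outset and 1.48 Å at the finish.

A: What about the energies?

B: The measure is gas-phase electronic energy, from the starting minimum.

A: Then the answer to my first question is a barrier of 4.4 kcal/mol.

B: The barrier belongs to a single initial conformer.

A: Where does the motion finish?

B: The end lies 1.1 kcal/mol above the start. That leaves a barrier of 3.3 kcal/mol for the way back.

A: And the other passage?

B: The passage with C9 facing C7 was not computed.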